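Which groups sit at the reacting atoms of this step, drawn as `O=[c:4]1[o:6][c:8](-c2ccc(-c3cccc(Cl)c3)s2)[n:5][s:9]1>>O=[C:4]=[O:6].Clc1cccc(-c2ccc([C:8]#[N+:5][S-:9])s2)c1`?

The step drawn here, read from left to right, is a loss of carbon dioxide from a 1,3,4-oxathiazol-2-one to a nitrile sulfide.

C8 bears a thiophene ring, joined through a ring carbon next to the thiophene sulfur. The other carbon next to that sulfur carries a chlorophenyl group, with the chlorine meta to the link between the two rings. C4 bears a carbonyl oxygen outside the ring, and that oxygen is the one group on C4.

What is each molecule? The reactant `O=[c:4]1[o:6][c:8](-c2ccc(-c3cccc(Cl)c3)s2)[n:5][s:9]1` is one molecule built on a five-membered ring of two carbons, one oxygen, one nitrogen and one sulfur. The product side has two molecules. One is carbon dioxide, `O=[C:4]=[O:6]`, which holds C4, O6 and the carbonyl oxygen. The other is the nitrile sulfide `[S-:9][N+:5]#[C:8]c1ccc(-c2cccc(Cl)c2)s1`, which holds C8, N5 and S9 and the whole thiophene and chlorophenyl part.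

Which bonds are gone? C8-O6 breaks and S9-C4 breaks, and these two breaks part the ring into the two product molecules.

What is new on the product side? No bond joins two atoms that were unbonded in the reactant. C4-O6 rises to a double bond, and C4 then has two carbon-oxygen double bonds. C8-N5 rises to a triple bond. N5 carries a formal positive charge and S9 a formal negative charge, and the reactant as drawn has no formal charges.

The geometries, the harmonic frequencies and the energies all come from one level, B3LYP-D3(BJ)/def2-SVP in the gas phase; each reaction energy is the difference between the separate, relaxed molecules of the two sides: what the product side has, less what the reactant side has; throughout this class one molecule becomes two; each species counts as an ideal gas at 1 atm, 298.15 K. This step has an electronic reaction energy of 13.3 kcal/mol; in free energy it stands at -0.7 kcal/mol: a correction of -14.0 kcal/mol. -12.7 kcal/mol is the entropy term by itself: splitting one molecule into two trades vibration for translation and rotation; the remaining -1.3 kcal/mol of the correction comes from zero-point energy and thermal enthalpy. Across all classes, over 8,144 computed steps in which one molecule becomes two (none larger than 24 non-hydrogen atoms), -15.1 kcal/mol is the median correction, and from -17.1 kcal/mol to -13.3 kcal/mol lie four in five; a step of an unknown class can go by this: take 15.1 kcal/mol off its electronic reaction energy, give or take 2.0 kcal/mol. That margin comes from the steps counted, most of which lose a small molecule, and does not hold for every class: many steps that split a molecule take off about 18 kcal/mol. In this one class 261 steps are counted: median correction -14.0 kcal/mol, four fifths of them between -14.4 kcal/mol and -13.8 kcal/mol; this step lies inside that range. The reaction energy in free energy of a further step of this class is estimated by its electronic reaction energy less 14.0 kcal/mol, the margin being 0.4 kcal/mol, that range's farthest reach from its median; it is the correction's spread that the margin measures: how accurate the reaction energy is at this level is another matter. Here the rule by the count of molecules yields -1.8 kcal/mol and the calculation -0.7 kcal/mol: a gap of 1.1 kcal/mol, inside that rule's margin of 2.0 kcal/mol. The class's rule on this step: 13.3 kcal/mol less 14.0 kcal/mol gives -0.7 kcal/mol, which is the computed value to the tenth; on this step the class's rule is the closer of the two. On the same geometries ωB97M-V/def2-TZVP gives this step an electronic reaction energy of +22.2 kcal/mol. In free energy that makes +8.2 kcal/mol, so the sign there depends on the level.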